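Student: How high is the barrier when `C/C=C1[C-]=[O+]\1` opens to `CC=C=C=O`, and what does the transition state look like?

Let me begin with what a forecaster had in hand before any number existed. It saw the two drawn structures, the labelled reaction `C/[CH:5]=[C:8]1[C-:2]=[O+:9]\1>>C[CH:5]=[C:2]=[C:8]=[O:9]`, and the list of bonds that change. It saw no energy, no length and no bond order from the calculation.

Read the drawing with me. The reactant is a three-membered ring made of C8, C2 and O9. C2 carries a formal negative charge and O9 a formal positive charge. C8 is joined to C5 by a double bond that is not part of the ring, and C5 carries the methyl group. In the product the atoms stand in an open chain. C5-C2 forms, C5-C8 breaks and C2-O9 breaks, so C5 moves from one ring carbon to its neighbour while the ring opens.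

Now the forecast. The forecaster reasoned that a small ring with separated formal charges should be an unstable starting point. It reasoned that opening the ring would cancel those charges and would give a cumulated chain, so the step should release a great deal of energy. From this the forecaster concluded that the reactant should sit in a shallow well, with a small barrier to leave it. The forecaster expected an early transition state as well. It thought that the ring carbon-oxygen bond would be only slightly stretched there. It thought that the new carbon-carbon contact would still be long, since the migrating carbon should only need to lean across toward its new partner.

Then the calculation, item by item, starting with geometry. In the reactant minimum the ring bond to oxygen shows C2-O9 at 1.34 Å at the reactant end of the path. At the saddle point the optimised structure has C2-O9 at 2.10 Å at the transition state. For this bond, the forecast of 1.60 Å for C2-O9 came out 0.50 Å too short. The contact that becomes the new bond of the chain appears as C5-C2 at 2.13 Å. The forecast of 1.95 Å for C5-C2 came out 0.18 Å too short. The bond that C5 gives up is found as C5-C8 at 1.40 Å, and the structure carries a single imaginary frequency of 287i cm-1.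

How is the motion at the top divided among the three bonds? Of the stretching of the three forming and breaking bonds in the imaginary mode, C5-C2 makes up 54%, and of the stretching of the three forming and breaking bonds in the imaginary mode, C2-O9 makes up 45%.

Next, how much of each bond is there at that point? A word on the measure: bond orders are Wiberg bond orders in the IAO basis and charges are IAO charges, at B3LYP-D3(BJ)/def2-SVP. The computed structure has a bond order of 0.53 for C2-O9 at the transition state and a bond order of 0.50 for C5-C2. Counted as progress, C2-O9 stands at 74% of its change in bond order, while C5-C2 stands at 28% of its change in bond order. On average the three forming and breaking bonds stand at 45% of their change in bond order. On the place of the saddle point along the path, the blind forecast that the transition state would be early does not hold: this is a central transition state.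

Finally the energy you asked about. The convention comes once: unless something else is named, an energy here is an electronic energy at ωB97M-V/def2-TZVP on geometries from B3LYP-D3(BJ)/def2-SVP in the gas phase, and a barrier is counted from the minimum at the reactant end of the path. Between its two ends the path has a -53.3 kcal/mol reaction energy in electronic energy between the minima at the two ends of the path at ωB97M-V/def2-TZVP//B3LYP-D3(BJ)/def2-SVP in the gas phase. The climb out of the reactant minimum comes out as a barrier of 46.4 kcal/mol in electronic energy above the minimum at the reactant end of the path at ωB97M-V/def2-TZVP//B3LYP-D3(BJ)/def2-SVP in the gas phase. Against that number, the blind forecast of 9.0 kcal/mol for the barrier in electronic energy above the minimum at the reactant end of the path at ωB97M-V/def2-TZVP//B3LYP-D3(BJ)/def2-SVP in the gas phase came out 37.4 kcal/mol too low.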